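In the reaction `C[C:9](=O)[N:2](C)/[C:5](C)=[N:8]/c1cccc(Cl)c1>>C[C:9](=O)[N:8](c1cccc(Cl)c1)/[C:5](C)=[N:2]/C`, the acetyl group sits on N2, which also bears a methyl group, and a phenyl ring with a chlorine meta to the nitrogen sits on N8; C5, the carbon between the two nitrogens, carries a methyl group of its own.

As drawn, from left to right, this step is a 1,3-shift of an acyl group between the two nitrogens of an amidine.

What are the two molecules? They are isomers, with the same atoms on each side of the arrow. In the reactant, N2 is bonded to three carbons: C9, C5 and its methyl carbon. N8 is bonded to two carbons, C5 and the ring carbon, and its link to C5 is the double bond. In the product, N8 is the nitrogen bonded to three carbons: C9, C5 and the ring carbon. N2 is bonded to two, C5 and its methyl carbon, and its link to C5 is now the double bond.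

Which bonds change? C9-N8 forms, a new bond between the carbonyl carbon and the nitrogen that bears the ring. C9-N2 breaks. N2-C5 rises to a double bond. C5-N8 drops to a single bond.

What stands at the atoms of these bonds? C9 carries the carbonyl oxygen and a methyl group, and it has no hydrogen. Neither nitrogen carries a hydrogen.

The geometries are those optimised in the gas phase, and a solvent model enters by single-point energies on them; the barriers told here are electronic energies, all at B3LYP-D3(BJ)/def2-SVP; each barrier stands above the reactant at its lowest located minimum.

In the gas phase this step's barrier is 30.1 kcal/mol; in a conductor-like polarizable continuum model of acetonitrile it is 27.1 kcal/mol, and the shift is -3.0 kcal/mol.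

Looking at all 86 counted steps of this class, the same change of medium shifts the barrier by -2.1 kcal/mol in the median, and by -3.8 kcal/mol to -0.8 kcal/mol in eight of ten; this step is one of the counted; it lies within that span.

When a further step of the class is taken up, the barrier in the gas phase less 2.1 kcal/mol serves as the estimate of the one in the conductor-like model of acetonitrile; that estimate has a margin of 1.7 kcal/mol, the span's greatest distance from the median; the margin speaks of the shift alone and leaves open whether the continuum model is right; with 1.7 kcal/mol of margin on 2.1 kcal/mol, eight cases of ten share the sign of the shift, while its size runs from -3.8 kcal/mol to -0.8 kcal/mol.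

Carried out on this step, the rule gives 30.1 kcal/mol less 2.1 kcal/mol, that is 28.0 kcal/mol; computed in the conductor-like model of acetonitrile, the barrier is 27.1 kcal/mol, and that leaves 0.9 kcal/mol, inside the margin; had nothing been taken off, 3.0 kcal/mol would lie between the two.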